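Which bonds between labelled atoms have to be made and broken is read from the drawn reaction, `CO[C:11]1=[CH:4][C@:9]2(C)[CH:8]=[CH:3][C@H:7]1[O:6][C:10]2=O>>CO[c:11]1[cH:7][cH:3][cH:8][c:9](C)[cH:4]1.O=[C:10]=[O:6]`. As drawn, from left to right, this step is a retro-Diels-Alder loss of carbon dioxide from the bicyclic adduct of a 2-pyrone and an alkyne. The reactant `CO[C:11]1=[CH:4][C@:9]2(C)[CH:8]=[CH:3][C@H:7]1[O:6][C:10]2=O` has C9 and C7 as its bridgeheads, joined by three bridges of two atoms each: C4 and C11, C8 and C3, and the lactone unit of C10 and O6. C9 carries a methyl group, C7 a hydrogen, C11 a methoxy group and C10 a carbonyl oxygen. Two bonds are gone on the product side: C9-C10, between the carbonyl carbon and the bridgehead with the methyl group, and C7-O6, between the ring oxygen and the other bridgehead. No bond on the product side joins atoms that stand unbonded in the reactant. O6-C10 rises to a double bond, and these two atoms and the carbonyl oxygen make up carbon dioxide, `O=C=O`. The six carbons C9, C4, C11, C7, C3 and C8 form the benzene ring of `CO[c:11]1[cH:7][cH:3][cH:8][c:9](C)[cH:4]1`, where C4 stands between the carbons that bear the two groups. C9-C8, C9-C4, C3-C7 and C7-C11 gain double-bond character, while C8-C3 and C4-C11, drawn double in the reactant, become bonds of that benzene ring. The energies are electronic, in the gas phase; by reaction energy is meant the difference between the separate, relaxed molecules of the two sides; only the level of the energy changes: the geometries are those of B3LYP-D3(BJ)/def2-SVP. This step's reaction energy is -46.2 kcal/mol at B3LYP-D3(BJ)/def2-SVP and -51.7 kcal/mol at B3LYP-D3(BJ)/def2-TZVP: a shift of -5.5 kcal/mol. For this class (367 counted steps), the median shift is -5.2 kcal/mol and eight of ten fall between -6.1 kcal/mol and -4.8 kcal/mol; this step, one of those counted, lies inside that span. Given a further step of the class, the reaction energy at B3LYP-D3(BJ)/def2-TZVP is estimated as the one at B3LYP-D3(BJ)/def2-SVP less 5.2 kcal/mol, usually to within 0.9 kcal/mol, as far as that span reaches from the median; the margin is on the shift between the two levels alone, not on how accurate either level is. This step by the rule: -46.2 kcal/mol less 5.2 kcal/mol comes to -51.4 kcal/mol, where B3LYP-D3(BJ)/def2-TZVP gives -51.7 kcal/mol, 0.3 kcal/mol away, inside the margin.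

How often such an estimate holds was counted on some computed cases of the class; for further cases it may hold less often.

B3LYP-D3(BJ)/def2-TZVP puts this step's reaction energy too low: on the same geometries ωB97M-V/def2-TZVP gives -41.9 kcal/mol.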